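`Cl[C:2]1=[CH:4][CH:1]=[CH:8]C1.COC(=O)[CH:6]=[CH2:7]`

Six atoms carry every bond change of this cycloaddition, and at the saddle point they close into a ring: C2, C4, C1 and C8 of the diene, C6 and C7 of the alkene. The diene is `Cl[C:2]1=[CH:4][CH:1]=[CH:8]C1`, a five-membered carbocycle with chlorine on C2. Its partner is `COC(=O)[CH:6]=[CH2:7]`, in which C6 bears the ester group and C7 is the methylene end. Written out, the step is `Cl[C:2]1=[CH:4][CH:1]=[CH:8]C1.COC(=O)[CH:6]=[CH2:7]>>COC(=O)[C@@H:6]1[C@@H:8]2C[C@@:2](Cl)([CH:4]=[CH:1]2)[CH2:7]1`.

The drawn structures fix the bookkeeping. C2-C7 forms and C8-C6 forms. C2-C4 drops to a single bond, as does C1-C8, and C7-C6 drops to a single bond too. C4-C1 rises to a double bond. The product `COC(=O)[C@H:6]1[CH2:7][C@:2]2(Cl)[CH:4]=[CH:1][C@H:8]1C2` is a bicycle in which the chlorine sits at a bridgehead, C2, and the ester group on C6 stands next to the other bridgehead, C8. The located saddle point is the exo one, with the ester carbonyl group s-cis to the reacting C7-C6 double bond.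

All stationary points of this case, the saddle point and the minima on both sides, were optimised at B3LYP-D3(BJ)/def2-SVP in the gas phase; every other level enters as a single point on those structures. What remains open is a matter of numbers. How high is the barrier, and what does it become when the energy is evaluated at another level? As a convention, energies are given in electronic energy at B3LYP-D3(BJ)/def2-SVP in the gas phase, unless something else is named, and a barrier is counted from the separated molecules.

The shifts are taken before the barriers themselves. To begin, set against B3LYP-D3(BJ)/def2-SVP, B3LYP-D3(BJ)/def2-TZVP//B3LYP-D3(BJ)/def2-SVP raises the barrier, counted from the separated molecules, by 4.4 kcal/mol, both in electronic energy in the gas phase. For the next level, set against B3LYP-D3(BJ)/def2-SVP, M06-2X/6-311+G(d,p)//B3LYP-D3(BJ)/def2-SVP raises the barrier, counted from the separated molecules, by 3.3 kcal/mol, both in electronic energy in the gas phase. Two further levels complete the set. For one of them, set against B3LYP-D3(BJ)/def2-SVP, ωB97M-V/def2-TZVP//B3LYP-D3(BJ)/def2-SVP raises the barrier, counted from the separated molecules, by 6.0 kcal/mol, both in electronic energy in the gas phase. For the other, set against B3LYP-D3(BJ)/def2-SVP, ωB97X-D/6-311+G(d,p)//B3LYP-D3(BJ)/def2-SVP raises the barrier, counted from the separated molecules, by 6.4 kcal/mol, both in electronic energy in the gas phase.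

These statements concern this one saddle point and these levels only. As for the absolute values, the barrier in electronic energy above the separated molecules in the gas phase, always with the saddle point and the minima on both sides as optimised at B3LYP-D3(BJ)/def2-SVP, comes to 7.2 kcal/mol at B3LYP-D3(BJ)/def2-SVP, 11.7 kcal/mol at B3LYP-D3(BJ)/def2-TZVP, 10.5 kcal/mol at M06-2X/6-311+G(d,p), 13.2 kcal/mol at ωB97M-V/def2-TZVP and 13.6 kcal/mol at ωB97X-D/6-311+G(d,p).

What of the energy of the product side? The optimised structures yield a -29.4 kcal/mol reaction energy in electronic energy between the separate, relaxed molecules of the two sides at B3LYP-D3(BJ)/def2-SVP in the gas phase. In the same order of levels, the calculation gives a -22.5 kcal/mol reaction energy in electronic energy between the separate, relaxed molecules of the two sides at B3LYP-D3(BJ)/def2-TZVP//B3LYP-D3(BJ)/def2-SVP in the gas phase. The third entry is a -32.3 kcal/mol reaction energy in electronic energy between the separate, relaxed molecules of the two sides at M06-2X/6-311+G(d,p)//B3LYP-D3(BJ)/def2-SVP in the gas phase. Next comes a -32.3 kcal/mol reaction energy in electronic energy between the separate, relaxed molecules of the two sides at ωB97M-V/def2-TZVP//B3LYP-D3(BJ)/def2-SVP in the gas phase. The series closes with a -32.4 kcal/mol reaction energy in electronic energy between the separate, relaxed molecules of the two sides at ωB97X-D/6-311+G(d,p)//B3LYP-D3(BJ)/def2-SVP in the gas phase.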